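`[CH3:1][OH:6].COC[C:5](C(OC)OC)=[O:4]`

On the left stand methanol and a ketone with a methoxymethyl group and a dimethoxymethyl group on its carbonyl carbon C5: `[CH3:1][OH:6].COC[C:5](C(OC)OC)=[O:4]>>[CH2:1]=[O:6].COC[C@H:5](C(OC)OC)[OH:4]`. The step drawn here, read from left to right, is an uncatalysed transfer of two hydrogens from an alcohol to a carbonyl group. In methanol, C1 carries three hydrogens and O6, and O6 carries H6. H1 is one of the three hydrogens on C1; the other two stay put on that carbon. In the ketone, C5 has a double bond to O4 and carries no hydrogen, and O4 carries none either. One neighbour of C5 is a methylene carbon with a methoxy group on it. The other neighbour is a methine carbon with two methoxy groups on it, an acetal centre. That places three methoxy oxygens two bonds away from C5, and none of them takes part in the bond changes. Neither reactant holds a ring. H1-C1 breaks and H1-C5 forms, so H1 passes from carbon to carbon. O6-H6 breaks and H6-O4 forms, so H6 passes from oxygen to oxygen. C1-O6 rises to a double bond, and C5-O4 drops to a single bond. What is new on the right is formaldehyde, `[CH2:1]=[O:6]`, where C1 now bears two hydrogens and a double bond to O6, and the secondary alcohol `COC[C@@H:5]([OH:4])C(OC)OC`. In that alcohol, C5 now bears the former H1 and a hydroxyl group made of O4 and the former H6, and so has four different groups around it, drawn with one configuration. Counted from the separated molecules: electronic energies, gas phase, geometries from B3LYP-D3(BJ)/def2-SVP throughout. At B3LYP-D3(BJ)/def2-SVP this step's barrier is 18.2 kcal/mol, at ωB97M-V/def2-TZVP 28.8 kcal/mol: a move by +10.6 kcal/mol. In its class, 92 steps computed alike, the same change comes to +9.1 kcal/mol in the median and to between +8.6 kcal/mol and +9.9 kcal/mol in eight of ten: this step lies over the upper end of that span. What to allow for on a next step of this class computed alike: 0.8 kcal/mol around the barrier at B3LYP-D3(BJ)/def2-SVP with the class's median added, as in eight of ten or more of these steps. On this step itself 18.2 kcal/mol with the median added gives 27.3 kcal/mol, 1.5 kcal/mol from the 28.8 kcal/mol at ωB97M-V/def2-TZVP: outside that allowance; with nothing added the two barriers lie 10.6 kcal/mol apart; this step is one of the 92 steps counted.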